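A: Let us begin with the bonds that change. Here is the whole step: `[CoH:1]<-1(<-[CH:3](=[CH2:5]1)C[C@H](Nc1ccc(F)cc1F)c1ccc(cc1F)F)(<-[P:2](c1ccccc1)(c1ccccc1)c1ccccc1)(<-[C-]#[O+])<-[C-]#[O+]>>[Co:1]([CH2:5][CH2:3]C[C@H](Nc1c(F)cc(F)cc1)c1ccc(cc1F)F)(<-[C-]#[O+])(<-[P:2](c1ccccc1)(c1ccccc1)c1ccccc1)<-[C-]#[O+]`. C3-H1 forms, and Co1-H1 and Co1-C3 pass into an agostic contact.

B: The step is a hydride shift from cobalt to the inner carbon of a bound alkene.

A: How do I read the marks on the drawing?

B: Arrows in the drawing mark atoms through which ligands lend electrons to the metal, and arrows from neighbouring carbons stand together for one side-on hold.

A: Then tell me what sits on the metal.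

B: At the start Co1 carries triphenylphosphine and two carbon monoxide ligands. Each carbon monoxide holds on through its carbon, and H1 is bonded to Co1 directly. C3 and C5 form the alkene, and C5 is its terminal carbon. C3 carries the side chain, which ends at a stereocentre bearing a fluorinated phenyl ring and a nitrogen with a second fluorinated phenyl ring.

A: And at the end of the step?

B: In the drawing, C5 is bonded to Co1 as an alkyl carbon, and C3 carries the former H1 and the side chain.

A: Now for what the drawing leaves open. What holds H1 and C3 at the end?

B: The drawing leaves it out, but at the end H1 and C3 are still held by Co1, an agostic contact.

A: Where does the phosphine go?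

B: At the start P2 stands opposite H1 on Co1, and at the end it stands beside H1.

A: Which spin state applies?

B: The complex was treated as a singlet at all three points.

A: How many arrangements around the metal were taken?

B: One arrangement of the ligands was computed.

A: And the rest of the molecule?

B: No other reactive group of the molecule was examined.

A: Let us go through the shapes, then.

B: The origin of the structures and energies is a neural network potential named OrbMol v2; OrbMol v2 was fitted to ωB97M-V/def2-TZVPD, and a small network trained at this level on like steps corrected both geometries and energies.

A: How does the alkene lie?

B: At the start the alkene lies across the line from Co1 to H1, and at the transition state it is still partly turned.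

A: What happens to the moving hydrogen?

B: Co1-H1 moves from 1.46 Å in the reactant form to 1.49 Å at the transition state and to 1.77 Å in the product form. At the saddle point C3-H1 is 1.59 Å, in the product form 1.17 Å. The angle C5-Co1-H1 is 84° at the saddle.

A: And the carbons on the metal?

B: In the reactant form Co1-C3 is 2.09 Å, at the transition state 2.10 Å, in the product form 2.24 Å. At the saddle point Co1-C5 is 2.04 Å, in the product form 1.96 Å. At the transition state C3-C5 is 1.42 Å; it is 1.39 Å in the reactant form and 1.50 Å in the product form.

A: Does the phosphine take part?

B: At the saddle point Co1-P2 stands at 2.19 Å; it is 2.25 Å in the reactant form and 2.20 Å in the product form.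

A: How does the energy run?

B: Barriers are counted from the first minimum, in gas-phase electronic energy. The path crosses a saddle point 9.4 kcal/mol above the start. The barrier belongs to one initial conformer. The step ends 1.2 kcal/mol above its start.

A: Anything to add to those energies?

B: Zero-point energy is not part of the electronic energies, while a hydrogen moves in this step. The calculation did not choose which carbon ends on cobalt; the drawing set it.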